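`CS[C:6](=[S:4])[O:5][C@@:2](C)(C(F)(F)F)[CH3:3]`

Start with what is drawn and trust nothing else. C2 bears a methyl group, a trifluoromethyl group, C3 and O5. C3 is a methyl carbon, and H3 is one of its hydrogens. O5 joins C2 to C6, and C6 carries the thiocarbonyl sulfur S4 and a methylthio group. The step as drawn is `CS[C:6](=[S:4])[O:5][C@@:2](C)(C(F)(F)F)[CH3:3]>>CS[C:6]([SH:4])=[O:5].C[C:2](C(F)(F)F)=[CH2:3]`. The step drawn here, read from left to right, is a Chugaev elimination.

Which bonds must change? H3-S4 forms, H3-C3 breaks and C2-O5 breaks. Meanwhile C3-C2 rises to a double bond, O5-C6 rises to a double bond and C6-S4 drops to a single bond. Six atoms, H3, S4, C6, O5, C2 and C3, make up the ring of the transition state.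

The forecaster reasoned that all of this would happen in one motion through a single transition state. The forecaster expected C2-O5 to change ahead of H3-C3. The tertiary centre and its methyl group should support early stretching of C2-O5, while the trifluoromethyl group should resist positive charge at C2. The forecaster reasoned that the bond reorganisation would be balanced, so the transition state should be central. The forecaster reasoned that the polarizable sulfur and the weak tertiary carbon-oxygen bond would ease the barrier, and it thought the trifluoromethyl group would push the barrier back up.

Two conventions come before any number. Unless something else is named, an energy here is an electronic energy at B3LYP-D3(BJ)/def2-SVP in the gas phase, and a barrier is counted from the minimum at the reactant end of the path. The bond orders are of Wiberg's kind, in the IAO basis and the charges are IAO charges.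

Where do H3-S4, H3-C3 and C2-O5 stand near the start of the stretch? At 5% of the stretch of the path in which the bonds change the electronic energy at B3LYP-D3(BJ)/def2-SVP in the gas phase is 16.2 kcal/mol above the minimum at the reactant end of the path, with H3-S4 at 2.20 Å (bond order 0.06), H3-C3 at 1.10 Å (0.89), C2-O5 at 1.58 Å (0.80).

Is there one saddle point on this path, or a halt on the way? The blind forecast that the path would run in one stage holds: the path runs in one stage.

And where does the saddle point sit? The transition state lies at 57% of the stretch of the path in which the bonds change. The blind forecast that the transition state would be central holds: judged by how far the bond changes have come at the transition state, 47% on average (under 40% early, over 60% late), the transition state is central; the per cent of the stretch says where it lies on the way, which is another measure.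

Do the three bonds change together or one after the other? C2-O5 reaches half of its change at 44% of the stretch of the path in which the bonds change, H3-C3 reaches half of its change at 62% of that stretch and H3-S4 reaches half of its change at 64% of that stretch. The blind forecast that C2-O5 would change before H3-C3 along the path has the numbers leaning in its favour: they put C2-O5 ahead, though not by enough on every measure for a firm call.

How high is the climb? It comes out as a barrier of 39.9 kcal/mol in electronic energy above the minimum at the reactant end of the path at ωB97M-V/def2-TZVP//B3LYP-D3(BJ)/def2-SVP in the gas phase. Beside it stands a barrier of 33.1 kcal/mol in electronic energy above the minimum at the reactant end of the path at B3LYP-D3(BJ)/def2-SVP in the gas phase. The blind forecast of 36.0 kcal/mol for the barrier in electronic energy above the minimum at the reactant end of the path at B3LYP-D3(BJ)/def2-SVP in the gas phase came out 2.9 kcal/mol too high.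

How much of H3-C3 and C2-O5 remains beyond the saddle point? At 75% of the stretch of the path in which the bonds change the electronic energy at B3LYP-D3(BJ)/def2-SVP in the gas phase is 25.4 kcal/mol above the minimum at the reactant end of the path, with H3-S4 at 1.40 Å (bond order 0.80), H3-C3 at 1.68 Å (0.15), C2-O5 at 2.22 Å (0.08). The point at 75% of that stretch is not the path's end: its energy stands 20.2 kcal/mol above the minimum at the product end of the path. The calculation gives a reaction energy of 5.2 kcal/mol in electronic energy between the minima at the two ends of the path at B3LYP-D3(BJ)/def2-SVP in the gas phase.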